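A: Start from the ring as drawn, `C[C@:7]1(c2ccccc2F)[CH2:6][C:4](=O)[O:8]1`. It is a four-membered lactone. C7 carries a methyl group and an ortho-fluorophenyl group and is bonded to the ring oxygen O8. C6 is a plain methylene between C7 and the carbonyl carbon C4.

B: And the products?

A: The alkene `[CH2:6]=[C:7](C)c1ccccc1F` and carbon dioxide, `O=[C:4]=[O:8]`. Two ring bonds go: C6-C4 breaks and C7-O8 breaks. C6-C7 rises to a double bond and O8-C4 rises to a double bond. Nothing is added and nothing is transferred.

B: What would somebody say who has only the drawings?

A: The forecaster reasoned that stretching C7-O8 would put positive charge on a tertiary, benzylic carbon that the aryl group could spread out. It reasoned that the departing oxygen would sit on a carboxylate-like fragment that could take the negative charge. Stretching C6-C4 would instead leave charge on a methylene with no such help, so C7-O8 was expected to move ahead of C6-C4.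

B: With an intermediate on the way?

A: The forecaster thought that there would be a single saddle point and no intermediate. The forecaster argued that both bonds would have to be weakened before the new pi bonds pay back, so the saddle point should lie near the middle of the path. For the height, it reasoned that the substituents on C7 should bring the barrier below that of an unsubstituted lactone.

B: Then let us walk the path. Conventions, please.

A: Throughout, energies are given in electronic energy at B3LYP-D3(BJ)/def2-SVP in the gas phase, unless something else is named, and a barrier is counted from the minimum at the reactant end of the path. Also, the bond orders are of Wiberg's kind, in the IAO basis.

B: Where does the top of the path stand, and what do the two breaking bonds look like there?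

A: The transition state lies at 55% of the stretch of the path in which the bonds change. Look at both ring bonds at that place: 55% into the stretch of the path in which the bonds change, the electronic energy at B3LYP-D3(BJ)/def2-SVP in the gas phase stands at 33.1 kcal/mol above the minimum at the reactant end of the path; C6-C4 is 1.69 Å long (bond order 0.68), C7-O8 is 2.29 Å long (0.14).

B: So which of the two is further along at that place?

A: At the transition state, C6-C4 is less advanced than C7-O8. As to the sequence over the whole path, the blind forecast that C7-O8 would change before C6-C4 along the path holds: along the path C6-C4 lags behind C7-O8.

B: Can each bond be given a place of its own?

A: Yes: C7-O8 reaches half of its change at 36% of the stretch of the path in which the bonds change, and C6-C4 reaches half of its change at 66% of that stretch.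

B: And the position of the saddle point, judged by the bonds?

A: The blind forecast that the transition state would be central holds: judged by how far the bond changes have come, the transition state is central.

B: Now the product end. What is left of the ring when the bond changes are about done?

A: Look again at the same two distances: 98% into the stretch of the path in which the bonds change, the electronic energy at B3LYP-D3(BJ)/def2-SVP in the gas phase stands at 7.0 kcal/mol above the minimum at the reactant end of the path; C6-C4 is 2.26 Å long (bond order 0.09), C7-O8 is 2.53 Å long (0.01).

B: Does any stop appear between the two ends?

A: On the shape of the path, the blind forecast that the path would run in one stage holds: the path runs in one stage.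

B: That leaves the height.

A: The calculation finds a 33.1 kcal/mol barrier in electronic energy above the minimum at the reactant end of the path at B3LYP-D3(BJ)/def2-SVP in the gas phase. A single-point energy on the same geometries yields a 39.9 kcal/mol barrier in electronic energy above the minimum at the reactant end of the path at ωB97M-V/def2-TZVP//B3LYP-D3(BJ)/def2-SVP in the gas phase.

B: And the estimate made from the drawings?

A: For the height, the blind forecast of 34.0 kcal/mol for the barrier in electronic energy above the minimum at the reactant end of the path at B3LYP-D3(BJ)/def2-SVP in the gas phase lies 0.9 kcal/mol over the calculated value and counts as a hit.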